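Let us start with what the forecaster has on the board and what it lacks. It has the two drawn structures, the open chain `C[C:1](=[O:7])/[C:4](O)=[CH:6]/N` and the ring `CC1=C(O)[C@@H](N)O1`, the list of bonds that change, and the name of the method. It has no energy, no length and no geometry of any saddle point.

We can read the same drawing ourselves. C1 bears a methyl group and is doubly bonded to O7. C4 bears the hydroxyl group and is doubly bonded to C6, which bears the amino group and one hydrogen. In the product O7 is joined to C6, so a ring of four atoms closes, made of C1, C4, C6 and O7. C6-O7 forms. C4-C6 drops to a single bond, C4-C1 rises to a double bond, and C1-O7 drops to a single bond.

Now the reasoning from the structures alone. The forecaster pictured an electrocyclic closure of a heterodiene with four electrons. It reasoned that the amino group on C6 pushes and the ketone at C1 pulls, so that O7 should carry negative character and C6 positive character. To the forecaster the closure would then behave partly like an oxygen attacking an iminium-like carbon, and that should bring the barrier below that of an unsubstituted parent. The forecaster thought the hydroxyl and methyl groups would matter less. The forecaster argued that making the small ring should cost energy, so the transition state should look like the product. The new bond was expected to be already fairly short there.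

We turn to the calculation, and we begin with geometry. At the saddle point the reacting atoms form a ring of four atoms, and the path runs in one stage. The optimised structure has C6-O7 measuring 1.96 Å at the transition state, against C6-O7 measuring 1.51 Å at the product end of the path. The blind forecast of 1.95 Å for C6-O7 at the transition state was 0.01 Å too short, which counts as a hit.

How far along is the new bond in electronic terms? A word on definitions comes in here: the charges are IAO charges and the bond orders are of Wiberg's kind, in the IAO basis, at B3LYP-D3(BJ)/def2-SVP. The analysis assigns a C6-O7 bond order of 0.44 at the transition state, and C6-O7 has made 50% of its change in bond order. Around the ring we find a C4-C6 bond order of 1.04, a C4-C1 bond order of 1.52 and a C1-O7 bond order of 1.26. On where the saddle point lies along the path, the blind forecast that the transition state would be late does not hold: the transition state is central.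

That leaves the energies, and we write the convention on the board once: barriers are counted from the minimum at the reactant end of the path; unless something else is named they are given in electronic energy, in the gas phase, at M06-2X/def2-TZVP//B3LYP-D3(BJ)/def2-SVP. Across the whole step the calculation finds a reaction energy in electronic energy between the minima at the two ends of the path at M06-2X/def2-TZVP//B3LYP-D3(BJ)/def2-SVP in the gas phase that comes to 30.6 kcal/mol. The climb to the saddle point comes out as a 42.7 kcal/mol barrier in electronic energy above the minimum at the reactant end of the path at M06-2X/def2-TZVP//B3LYP-D3(BJ)/def2-SVP in the gas phase. For this height, the blind forecast of 33.0 kcal/mol for the barrier in electronic energy above the minimum at the reactant end of the path at M06-2X/def2-TZVP//B3LYP-D3(BJ)/def2-SVP in the gas phase was 9.7 kcal/mol too low.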